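What does a reader have to settle on seeing `C[CH2:6][c:3]1[n:2][n:4][nH][cH:5]1>>C[CH:6]=[C:3]1[NH:2][N-:4]N[CH+:5]1`? The forecaster thought of a hydrogen shift inside one molecule. H6 leaves the exocyclic carbon C6 and lands on the ring nitrogen N2. C6-H6 breaks and N2-H6 forms. C6 and N2 are both bonded to C3, so the reacting atoms C6, C3, N2 and H6 close a ring of four atoms.

How costly should such a shift be? The forecaster reasoned that the hydrogen would have to travel along a tight arc. It reasoned that the breaking and forming orbitals could be aligned only poorly, so that the shift should be costly in itself. What of the two ends? The reactant `C[CH2:6][c:3]1[cH:5][nH][n:4][n:2]1` is drawn neutral. The product `C[CH:6]=[C:3]1[CH+:5]N[N-:4][NH:2]1` is drawn with a negative charge on N4, a positive charge on C5 and an exocyclic double bond from C6 to C3. The forecaster judged that turning a neutral ring into a charge-separated one would cost a great deal in the gas phase. The forecaster held that the methyl group on C6 could not compensate for this.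

Where on the path should the saddle point then lie? The forecaster argued that the transition state should resemble the product, since it expected the product to lie far uphill. It expected the bond from C6 to the hydrogen to be stretched beyond its normal length, and it expected the bond to N2 to be already short. For the barrier, the forecaster assumed that the cost of the four-centred shift would combine with the greater part of the climb to the product.

What has to be known to test this? The geometry comes to hand soonest. For reference, the calculation gives C6-H6 at 1.10 Å at the reactant end of the path and N2-H6 at 1.01 Å at the product end of the path. At the saddle point it gives N2-H6 at 1.19 Å and C6-H6 at 1.83 Å at the transition state.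

How far have the two bonds changed, counted in bond order? A convention is needed for that: charges are IAO charges and bond orders are Wiberg bond orders in the IAO basis, at B3LYP-D3(BJ)/def2-SVP. The calculation then gives an N2-H6 bond order of 0.57 at the transition state and a C6-H6 bond order of 0.30. In terms of progress, on average the two forming and breaking bonds stand at 66% of their change in bond order. On their relation, C6-H6 and N2-H6 are about equally far along at the transition state, and along the path the bonds change in one stage.

Where does the charge sit while H6 is in flight? The calculation puts -0.24 e on C6 at the reactant end of the path and 0.15 e on H6. At the saddle point it puts -0.47 e on C6 at the transition state and 0.25 e on H6.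

How high is the climb, and from where is it counted? The convention is this: barriers are counted from the minimum at the reactant end of the path; unless something else is named they are given in electronic energy, in the gas phase, at ωB97M-V/def2-TZVP//B3LYP-D3(BJ)/def2-SVP. The calculation gives an 85.9 kcal/mol barrier in electronic energy above the minimum at the reactant end of the path at ωB97M-V/def2-TZVP//B3LYP-D3(BJ)/def2-SVP in the gas phase. Does the number hang on the functional? On this one geometry the barrier in electronic energy above the minimum at the reactant end of the path in the gas phase comes to 82.5 kcal/mol at B3LYP-D3(BJ)/def2-SVP, 86.7 kcal/mol at M06-2X/def2-TZVP and 85.9 kcal/mol at ωB97M-V/def2-TZVP. For the product side the calculation gives a reaction energy of 47.5 kcal/mol in electronic energy between the minima at the two ends of the path at ωB97M-V/def2-TZVP//B3LYP-D3(BJ)/def2-SVP in the gas phase.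

Now each guess can be held against its number. On the place of the saddle point along the path, the blind forecast that the transition state would be late holds: this is a late transition state. On the forming bond, the blind forecast of 1.30 Å for N2-H6 at the transition state came out 0.11 Å too long, which counts as a hit. On the breaking bond, the forecast of 1.45 Å for C6-H6 came out 0.38 Å too short. On the energy, the blind forecast of 74.0 kcal/mol for the barrier in electronic energy above the minimum at the reactant end of the path at ωB97M-V/def2-TZVP//B3LYP-D3(BJ)/def2-SVP in the gas phase came out 11.9 kcal/mol too low.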